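`C/[CH:7]=[CH:1]/[CH:3]=[CH2:6].Fc1cccc([CH:4]=[O:5])c1`

Question: what does the one group on C7 change in the ring closure between a diene and an aldehyde, in the barrier and at the transition state?

The single change is that group: a methyl group in one member, a methylthio group in the other, with everything else alike. The methyl member is drawn as `C/[CH:7]=[CH:1]/[CH:3]=[CH2:6].Fc1cccc([CH:4]=[O:5])c1>>C[C@@H:7]1[CH:1]=[CH:3][CH2:6][C@H:4](c2cccc(F)c2)[O:5]1`. The methylthio member starts from the diene `C=C/C=C/SC` where the methyl member has `C=C/C=C/C`, and the aldehyde `O=Cc1cccc(F)c1` is the same in both.

The drawing shows two bonds forming. C7-O5 closes the ring at the diene end that bears the group, and C6-C4 joins the methylene end of the diene to the carbonyl carbon. C4-O5, C1-C7 and C6-C3 each drop to a single bond, and C3-C1 rises to a double bond. The product ring holds six atoms: O5, C7, C1, C3, C6 and C4. The changed group sits directly on an atom that gains a bond.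

What does the exchange do to the barrier? How far has each new bond come at the transition state, C7-O5 on the changed carbon and C6-C4 on the other end of the diene? What charge sits on C7 and on O5? Where does the step end?

Unless the sentence names something else, read every energy as electronic energy at ωB97M-V/def2-TZVP on geometries from B3LYP-D3(BJ)/def2-SVP in the gas phase and every barrier as measured from the separated molecules. Taking the barrier, going from the methylthio member to the methyl member raises the barrier in electronic energy above the separated molecules at ωB97M-V/def2-TZVP//B3LYP-D3(BJ)/def2-SVP in the gas phase by 2.3 kcal/mol, from 19.6 kcal/mol to 21.9 kcal/mol.

To look inside the two transition states, note that charges are IAO charges and bond orders are Wiberg bond orders in the IAO basis, at B3LYP-D3(BJ)/def2-SVP. The reacting atoms form an endo ring of six atoms, and the transition state is central in both members.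

Start with C7-O5, the new bond on the changed carbon. The share of its change in bond order that C7-O5 has made at the transition state of the methyl member, 40%, is larger than that at the transition state of the methylthio member, 29%. Now the other new bond, C6-C4. The share of its change in bond order that C6-C4 has made at the transition state of the methylthio member, 54%, is larger than that at the transition state of the methyl member, 48%. Placing the two bonds of one structure side by side, at the transition state of the methylthio member, C7-O5 is less advanced than C6-C4.

Turning to charge at the atoms of the bond on the changed carbon, the charge on C7 at the transition state of the methylthio member, -0.13 e, is more negative than that at the transition state of the methyl member, 0.04 e, and the charge on O5 at the transition state of the methyl member, -0.46 e, is more positive than that at the transition state of the methylthio member, -0.51 e. At the atoms of the other new bond, the two members are about the same in the charge on C6 and the charge on C4, all at the transition state.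

With the methyl group on the closed ring, the step ends with a reaction energy of -26.0 kcal/mol in electronic energy between the separate, relaxed molecules of the two sides at ωB97M-V/def2-TZVP//B3LYP-D3(BJ)/def2-SVP in the gas phase for the methyl member. With the methylthio group in its place, the step ends with a reaction energy of -25.0 kcal/mol in electronic energy between the separate, relaxed molecules of the two sides at ωB97M-V/def2-TZVP//B3LYP-D3(BJ)/def2-SVP in the gas phase for the methylthio member.

Back at the barriers, the barrier in electronic energy above the separated molecules at B3LYP-D3(BJ)/def2-SVP in the gas phase for the methyl member, 17.5 kcal/mol, is higher than that for the methylthio member, 15.1 kcal/mol.

Does the share of its change that C7-O5 has made go along with the barrier here?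

In this pair the lower barrier in electronic energy above the separated molecules at ωB97M-V/def2-TZVP//B3LYP-D3(BJ)/def2-SVP in the gas phase goes with the smaller share of its change in bond order that C7-O5 has made at the transition state.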